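The step as drawn is `O=C1CC/[N+:9](=[CH:2]/C2CC2)[N-:6]1.[CH2:5]=[O:8]>>O=C1CC[N:9]2[C@@H:2](C3CC3)[CH2:5][O:8][N:6]12`. Partner A is `O=C1CC/[N+:9](=[CH:2]/C2CC2)[N-:6]1`, which bears C2, N6 and N9, and partner B is `[CH2:5]=[O:8]`, which bears C5 and O8. C2 carries one hydrogen and a cyclopropyl group, and a double bond joins it to N9, which bears the formal plus charge. N6 bears the formal minus charge, and its other neighbour besides N9 is the carbon of the ring carbonyl group. Partner B is a bare carbonyl group with two hydrogens on C5. The step drawn here, read from left to right, is a 1,3-dipolar cycloaddition of an azomethine imine to a carbonyl group. This way round is one of two ways in which these two partners could add; calculation alone does not settle which way such partners take in an experiment.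

Two bonds form, C2-C5 and N6-O8. C2-N9 drops to a single bond, and C5-O8 drops to a single bond. The product has two five-membered rings fused together. What do the new bonds look like at the saddle point, which partner gives electrons, and what does it cost to bend each one into shape?

The optimised saddle point, with a single imaginary frequency of 222i cm-1, has 1.74 Å for C2-C5 and 2.14 Å for N6-O8 at the transition state. The path ends with C2-C5 at 1.57 Å at the product end of the path and N6-O8 at 1.51 Å. By bond order is meant the Wiberg bond order in the IAO basis, by charge the IAO charge, at B3LYP-D3(BJ)/def2-SVP. Which new bond has come further? In the calculation, C2-C5 has covered 74% of the way to its product bond order at the transition state, and N6-O8 has covered 36% of the way to its product bond order. At the transition state, N6-O8 is less advanced than C2-C5. Where does that place the structure on the path? The two forming bonds have made 55% of their change in bond order on average at the transition state, and this is a central transition state. And the two drawn double bonds? The same structure has a bond order of 1.09 for C2-N9 at the transition state and a bond order of 1.33 for C5-O8.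

Now the electrons. The gap from the HOMO of partner A to the LUMO of partner B at B3LYP-D3(BJ)/def2-SVP, 4.4 eV, is smaller than the gap from the HOMO of partner B to the LUMO of partner A at B3LYP-D3(BJ)/def2-SVP, 6.0 eV. The atoms of the weaker new bond can be checked too. For the nitrogen, the calculation has -0.38 e on N6 at the reactant end of the path against -0.16 e on N6 at the transition state. For the oxygen, it has -0.38 e on O8 at the reactant end of the path against -0.48 e on O8 at the transition state.

Next comes the price of the shape change. Here the level is ωB97M-V/def2-TZVP//B3LYP-D3(BJ)/def2-SVP in the gas phase, energies are told in electronic energy and a barrier is measured from the separated molecules, save where something else is named. Partner A needs 31.7 kcal/mol of electronic energy to distort partner A into its transition-state shape at B3LYP-D3(BJ)/def2-SVP in the gas phase. Partner B needs 22.1 kcal/mol of electronic energy to distort partner B into its transition-state shape at B3LYP-D3(BJ)/def2-SVP in the gas phase. Set against these costs, the calculation has an electronic interaction energy of -37.2 kcal/mol between the two distorted partners at the transition state at B3LYP-D3(BJ)/def2-SVP in the gas phase.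

How high is the climb from the separated partners? The computed answer is a barrier of 18.9 kcal/mol at ωB97M-V/def2-TZVP//B3LYP-D3(BJ)/def2-SVP in the gas phase, in electronic energy, above the separated molecules. And where does the step end? The two sides are separated by a reaction energy of 6.5 kcal/mol at ωB97M-V/def2-TZVP//B3LYP-D3(BJ)/def2-SVP in the gas phase, in electronic energy, between the separate, relaxed molecules of the two sides.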